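Which bonds have to be made and broken in `O=[C:8]1[CH2:2][C@:1](c2ccccc2)(C2CC2)[O:3]1>>O=[C:8]=[O:3].c1ccc([C:1](C2CC2)=[CH2:2])cc1`, and how high is the barrier to that change?

The step drawn here, read from left to right, is a loss of carbon dioxide from a beta-lactone ([2+2] cycloreversion to an alkene).

Two bonds break, C2-C8 and C1-O3, and both belong to the four-membered ring of the reactant. The first is a carbon-carbon bond and the second a carbon-oxygen bond. They share no atom: they stand opposite each other in the ring. The other two ring bonds, C2-C1 and O3-C8, each rise to a double bond. No bond forms between atoms that were apart in the reactant.

Now the reactant, atom by atom. Read from C1, the ring runs to C2, on to C8, on to O3 and back to C1. C8 is the carbonyl carbon of the lactone: it carries a doubly bonded oxygen outside the ring, with single bonds to O3 and C2 inside it. C2 is a methylene group with two hydrogens. C1 carries four different groups: C2, O3, a phenyl ring and a cyclopropyl ring. It is the one stereocentre of the molecule, drawn with a defined configuration. O3 is the ring oxygen, bonded to C8 and C1.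

The carbonyl oxygen on C8 has no label, and its double bond is drawn on both sides of the arrow. The phenyl and cyclopropyl rings have no labels either, and none of their bonds changes.

One molecule gives two. The alkene has the new double bond C2-C1, with C2 as a methylene end and C1 bearing the phenyl and cyclopropyl rings; its stereocentre is gone. The other product is carbon dioxide, with C8 bearing two double bonds to oxygen, one of them to O3.

Counted from the reactant at its lowest located minimum; in this class one molecule passes through the saddle point; all at B3LYP-D3(BJ)/def2-SVP, geometries and harmonic frequencies too, as an ideal gas at 298.15 K and 1 atm.

From electronic to Gibbs free energy a barrier adds three changes: zero-point energy, thermal enthalpy, and entropy times minus the temperature.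

29.6 kcal/mol in electronic energy, 27.1 kcal/mol in free energy: a correction of -2.5 kcal/mol.

One molecule keeps its translation and nearly all its rotation: the entropy term alone comes to -0.8 kcal/mol.

Four in five of 170 counted reactions of the class show a correction from -3.4 kcal/mol to -2.3 kcal/mol, median -2.9 kcal/mol; here it lies inside that range.

A margin of 0.6 kcal/mol around the electronic barrier less 2.9 kcal/mol took in at least four in five of these reactions: keep it for a further reaction.

Here: 29.6 kcal/mol less 2.9 kcal/mol leaves 26.7 kcal/mol, against 27.1 kcal/mol computed: 0.4 kcal/mol apart, inside the margin.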